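`C[c:6]1[n:9][n:1][cH:5][n:10][n:11]1.COC(=O)[CH:7]=[CH2:2]>>COC(=O)[C@@H:7]1[C@:6]2(C)[N:9]=[N:1][C@@H:5]([N:10]=[N:11]2)[CH2:2]1`

`C[c:6]1[n:9][n:1][cH:5][n:10][n:11]1.CC(=O)N[CH:7]=[CH2:2]>>CC(=O)N[C@@H:7]1[C@:6]2(C)[N:9]=[N:1][C@@H:5]([N:10]=[N:11]2)[CH2:2]1`

The pair shown is made of two reactions of a single class: each time, from left to right as drawn, a Diels-Alder reaction of an azine with an alkene or allene.

Both the methoxycarbonyl member and the acetamido member start from the same ring partner, a six-membered ring of four nitrogens and two carbons, with a methyl group on C6 and a hydrogen on C5. Beside it on the left-hand side stands an alkene with a bare methylene end at C2 and one group on C7. The right-hand side of each reaction is a single molecule, a cage in which C5 and C6 are the bridgeheads, linked by three bridges: N9 and N1, N11 and N10, C7 and C2. Two new bonds stand there in both members, C6-C7 and C5-C2. The double bond C7-C2 is gone, and that pair of carbons is joined by a single bond. In the ring, N9-N1 and N11-N10 are double bonds on the right-hand side, and C6-N9, C6-N11, N1-C5 and N10-C5 are single bonds. The one group that is changed sits on C7: the methoxycarbonyl member has an ester group joined there through its carbonyl carbon, the acetamido member an amide group joined there through its nitrogen. On both sides that group stands directly on C7, an atom whose bonds change: the alkene carbon on the left-hand side, the ring carbon bonded to C6 and C2 on the right.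

The four numbers rest on the structures optimised at B3LYP-D3(BJ)/def2-SVP, on which the harmonic frequencies are computed at the same level; right-hand side less left-hand side, taken between the separate, relaxed molecules of the two sides: that is either member's reaction energy; what is compared throughout is the reaction energy at B3LYP-D3(BJ)/def2-SVP in the gas phase; lower means further towards the negative; at 1.0 kcal/mol or less apart, two reaction energies are too close to call; free energy is meant at 298.15 K, with each molecule as an ideal gas at 1 atm; both reactions join two molecules into one; the entropy lost with the free motion of two molecules enters only the free energy, with a plus sign.

The methoxycarbonyl member's reaction energy in electronic energy amounts to -21.0 kcal/mol, the acetamido member's to -19.1 kcal/mol; the two differ by 1.9 kcal/mol, with the methoxycarbonyl member the lower.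

Taken in free energy, the reaction energy is -1.1 kcal/mol in the methoxycarbonyl member's case and 0.3 kcal/mol in the acetamido member's: the methoxycarbonyl member is lower in reaction energy by 1.4 kcal/mol.

The acetamido member's reaction energy less the methoxycarbonyl member's equals the energy of an exchange on paper, in which the acetamido member's reaction runs forwards and the methoxycarbonyl member's backwards.

From electronic energy to free energy, +19.9 kcal/mol is the shift of the methoxycarbonyl member's reaction energy and +19.4 kcal/mol that of the acetamido member's; with its sign, the difference is +1.9 kcal/mol before and +1.4 kcal/mol after the change, 0.5 kcal/mol apart.

For this class the count runs over 319 pairs, which draw on 277 reactions: this change of the kind of energy shifts a reaction energy by 18.9 kcal/mol and the difference within a pair by 0.6 kcal/mol, median sizes; in eight pairs out of ten the difference changes by at most 1.1 kcal/mol; for the 233 pairs that can be ranked in electronic energy, the ranking in free energy is the same in 213, reversed in none and too close to call in 20; this pair is one of the pairs counted for the class.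

For a pair of the class that was not counted, the difference in electronic energy is kept as the estimate in free energy, with 1.1 kcal/mol either way covering eight cases out of ten; in 213 of the 233 ranked pairs the lower member stays the same; one reaction energy alone shifts by 18.9 kcal/mol in the median, at least double the 0.6 kcal/mol of a difference; whether the harmonic treatment is right in itself, these counts do not say.

In this pair the difference changes by 0.5 kcal/mol, within the rule's 1.1 kcal/mol; the methoxycarbonyl member stays the lower member, in electronic energy and in free energy.

How often such an estimate holds was counted on some computed cases of the class; for further cases it may hold less often.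

With the geometries unchanged, a better level, ωB97M-V/def2-TZVP, gives electronic reaction energies of -23.9 kcal/mol for the methoxycarbonyl member and -22.9 kcal/mol for the acetamido member. In free energy that makes -3.5 kcal/mol for the acetamido member, which is downhill, not uphill.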